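`c1ccc(C[NH2+:7][BH3-:6])cc1.C[CH:3]=[O:8]>>c1ccc(C[NH:7][BH2:6])cc1.C[CH2:3][OH:8]`

`c1ccc(C[NH2+:7][BH3-:6])cc1.[CH2:3]=[O:8]>>c1ccc(C[NH:7][BH2:6])cc1.[CH3:3][OH:8]`

The pair shown is made of two reactions of a single class: from left to right as drawn, a transfer of two hydrogens from an amine borane to a carbonyl group each time.

Both reactions share one left-hand partner, an amine borane in which N7 bears a benzyl group, H7 and a further hydrogen and is bonded to B6, which bears H6 and two further hydrogens. N7 carries a positive formal charge and B6 a negative one. Both also share one right-hand partner, the neutral boron-nitrogen molecule that keeps the benzyl group and has neither H7 nor H6. The other left-hand partner is a carbonyl compound with the double bond C3-O8: acetaldehyde in the methyl member, formaldehyde in the hydrogen member. The other right-hand partner is an alcohol: ethanol in the methyl member, methanol in the hydrogen member. In both reactions the right-hand side has two new bonds, H7-O8 and H6-C3; H7-N7 and B6-H6 are gone, and C3-O8 drops to a single bond. The one changed group sits on C3, an atom whose bonds change, on both sides: a methyl group in the methyl member, a hydrogen atom in the hydrogen member. On each side the group is bonded to C3 and to no other reacting atom; C3 links it to O8 on both sides and, on the right-hand side, to H6.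

Which member has the lower, that is the more negative, reaction energy is said only for differences above 1.0 kcal/mol; one definition serves both members: right-hand side less left-hand side, taken between the separate, relaxed molecules of the two sides; neither the level nor the medium changes: each number is a reaction energy at B3LYP-D3(BJ)/def2-SVP in the gas phase; neither kind of energy has structures of its own: structures and harmonic frequencies are those of B3LYP-D3(BJ)/def2-SVP; in the free energies the temperature is 298.15 K and each molecule is an ideal gas at 1 atm.

In electronic energy the reaction energy of the methyl member is -19.4 kcal/mol and that of the hydrogen member -24.9 kcal/mol: a difference of 5.5 kcal/mol, and the hydrogen member lies lower.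

For the reaction energy in free energy the calculation returns -17.5 kcal/mol for the methyl member and -23.9 kcal/mol for the hydrogen member; the difference comes to 6.4 kcal/mol, and the lower value belongs to the hydrogen member.

Run the hydrogen member's reaction forwards and the methyl member's backwards, on paper: the energy of that exchange is the hydrogen member's reaction energy less the methyl member's.

The shifts from electronic energy to free energy are +1.9 kcal/mol (the methyl member) and +1.0 kcal/mol (the hydrogen member); the difference between the two changes by 0.9 kcal/mol, from -5.5 kcal/mol to -6.4 kcal/mol.

The count for this class covers 271 pairs built from 249 reactions: one reaction energy shifts by 2.0 kcal/mol and a pair's difference by 0.4 kcal/mol (median sizes); in eight pairs out of ten the difference changes by 0.8 kcal/mol at most; a lower member is named in electronic energy in 198 pairs; in free energy that member stays lower in 184, gives way in none, and the call is too close in 14; this pair is part of that count.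

For a pair of the class that was not counted, the difference in free energy can be put equal to the one in electronic energy, a rule that is off by 0.8 kcal/mol or less eight times out of ten; the ranking is kept in 184 of 198 ranked pairs; the 0.4 kcal/mol of a difference compares with 2.0 kcal/mol for a reaction energy on its own: at least double; what is measured is the change of the kind of energy, not the error of the harmonic treatment.

In this pair the difference changes by 0.9 kcal/mol, outside the rule's 0.8 kcal/mol; the hydrogen member stays the lower member, in electronic energy and in free energy.

How often such an estimate holds was counted on some computed cases of the class; for further cases it may hold less often.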